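`C[C:3]1=[C:4](Br)[CH2:9][C:2](=[O:5])[CH2:8]1`

The carbonyl carbon C2 of `C[C:3]1=[C:4](Br)[CH2:9][C:2](=[O:5])[CH2:8]1` carries O5 and has two methylene carbons beside it, C8 and C9. C8 is joined to C3, which bears a methyl group; C9 is joined to C4, which bears a bromine atom. C4-C3 is the double bond of the ring. The ring has five members.

What stands on the other side of the arrow? `C[C:3]([C:4](Br)=[CH2:9])=[CH2:8]` is a diene with the methylene ends C8 and C9, and `[C-:2]#[O+:5]` is carbon monoxide, made up of C2 and O5.

As drawn, from left to right, this step is a cheletropic loss of carbon monoxide from a cyclic ketone to a diene.

Which bonds are gone? C9-C2 breaks and C8-C2 breaks, and C2 leaves the ring with O5 still attached.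

Which bonds are new on the product side? C9-C4 rises to a double bond and C3-C8 rises to a double bond, while C4-C3 drops to a single bond. C2-O5, double in the ketone, is drawn triple in carbon monoxide.

Reaction energies are differences between the separate, relaxed molecules of the two sides; the two levels differ in how the energy is computed, not in the structures: the geometries are those of B3LYP-D3(BJ)/def2-SVP; all energies are electronic energies in the gas phase.

From B3LYP-D3(BJ)/def2-SVP to B3LYP-D3(BJ)/def2-TZVP this step's reaction energy goes from 33.9 kcal/mol to 27.4 kcal/mol; the shift is -6.5 kcal/mol.

Among the 454 steps counted for this class, the shift has a median of -6.3 kcal/mol, eight of ten from -6.9 kcal/mol to -5.6 kcal/mol; this step, one of those counted, lies inside that span.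

As to a further step of the class, take 6.3 kcal/mol off the value at B3LYP-D3(BJ)/def2-SVP, and the result estimates that step's reaction energy at B3LYP-D3(BJ)/def2-TZVP, with a margin of 0.7 kcal/mol (how far that span reaches from its median); the margin tells how well the one level can stand in for the other in this class, not how accurate either is.

Applied to this step, the rule turns 33.9 kcal/mol into 27.6 kcal/mol (less 6.3 kcal/mol); at B3LYP-D3(BJ)/def2-TZVP the calculation gives 27.4 kcal/mol, 0.2 kcal/mol away, inside the margin.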